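`CO[C:9]1=[CH:3][CH2:7][S:8](=O)(=O)[CH2:5][CH:2]=[CH:6]1`

The methoxy group sits on C9. C9 is double-bonded to C3, and C3 is bonded to C7. C9 is also bonded to C6, which is double-bonded to C2, and C2 is bonded to C5. C7 and C5 are methylene carbons, and both are bonded to S8, which carries two oxygens. The reactant `CO[C:9]1=[CH:3][CH2:7][S:8](=O)(=O)[CH2:5][CH:2]=[CH:6]1` is a seven-membered ring.

The step as drawn is `CO[C:9]1=[CH:3][CH2:7][S:8](=O)(=O)[CH2:5][CH:2]=[CH:6]1>>CO/[C:9]([CH:3]=[CH2:7])=[CH:6]/[CH:2]=[CH2:5].O=[S:8]=O`. The step drawn here, read from left to right, is a cheletropic loss of sulfur dioxide from a 2,7-dihydrothiepine 1,1-dioxide to a hexa-1,3,5-triene whose middle double bond is cis along the chain.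

What must change can be read from the two sides. C7-S8 and C5-S8 break. C7-C3, C9-C6 and C2-C5 each rise to a double bond, while C3-C9 and C6-C2 each drop to a single bond.

The forecaster reasoned that both carbon-sulfur bonds would break in one concerted event, with a single transition state and no intermediate. It argued that a very stable small molecule and a conjugated triene should make the step strongly exothermic, and it judged the transition state central.

The forecaster reasoned that the methoxy oxygen would push electron density toward C3 through the C3-C9 double bond. It expected C7-S8 to stretch ahead of C5-S8 because the donor should reach C5 only by a longer path.

The forecaster reasoned that a ring of this size should lose sulfur dioxide more easily than a five-membered one, and it expected the methoxy group to lower the barrier a little further.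

The level is B3LYP-D3(BJ)/def2-SVP in the gas phase and the energies are given in electronic energy, unless something else is named; a barrier is counted from the minimum at the reactant end of the path. Bond orders are Wiberg bond orders in the IAO basis and charges are IAO charges.

How many stages does the path have? The blind forecast that the path would run in one stage holds: the path runs in one stage.

Where does the transition state lie? The transition state comes at 49% of the stretch of the path in which the bonds change. The blind forecast that the transition state would be central does not hold: judged by how far the bond changes have come at the transition state, 61% on average (under 40% early, over 60% late), the transition state is late; the per cent of the stretch says where it lies on the way, which is another measure.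

The bonds to watch there are C7-S8 and C5-S8. 50% into the stretch of the path in which the bonds change, the electronic energy at B3LYP-D3(BJ)/def2-SVP in the gas phase stands at 16.8 kcal/mol above the minimum at the reactant end of the path; C7-S8 is 2.55 Å long (bond order 0.18), C5-S8 is 2.18 Å long (0.39).

Do the two carbon-sulfur bonds change together or one after the other? The blind forecast that C7-S8 would change before C5-S8 along the path holds: along the path C7-S8 changes before C5-S8. C7-S8 is half changed at 33% of the stretch of the path in which the bonds change; C5-S8 is half changed at 50% of that stretch.

How high is the climb? The calculation comes to a barrier in electronic energy above the minimum at the reactant end of the path at ωB97M-V/def2-TZVP//B3LYP-D3(BJ)/def2-SVP in the gas phase that comes to 33.9 kcal/mol. Beside it stands a barrier in electronic energy above the minimum at the reactant end of the path at B3LYP-D3(BJ)/def2-SVP in the gas phase that comes to 16.8 kcal/mol. The blind forecast of 30.0 kcal/mol for the barrier in electronic energy above the minimum at the reactant end of the path at B3LYP-D3(BJ)/def2-SVP in the gas phase was 13.2 kcal/mol too high.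

The same two bonds, C7-S8 and C5-S8, are the ones to read once more. 98% into the stretch of the path in which the bonds change, the electronic energy at B3LYP-D3(BJ)/def2-SVP in the gas phase stands at 12.2 kcal/mol above the minimum at the reactant end of the path; C7-S8 is 2.95 Å long (bond order 0.03), C5-S8 is 2.66 Å long (0.11). At 98% of that stretch the path is not yet at its end: the energy there lies 4.9 kcal/mol above the minimum at the product end of the path. The calculation finds a reaction energy of 7.3 kcal/mol in electronic energy between the minima at the two ends of the path at B3LYP-D3(BJ)/def2-SVP in the gas phase. The blind forecast that the step would be strongly exothermic does not hold at this level: between these minima the step is uphill. On the same geometries the more reliable ωB97M-V/def2-TZVP gives this step a reaction energy of +19.3 kcal/mol.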